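What can be read off the drawing before any number is asked for? The reactant is `C/[CH:5]=[C:2](/N)[C:1](=O)[CH2:6]C`. C1 is a carbonyl carbon; it carries the oxygen, the methylene carbon C6 of an ethyl group, and C2. C2 carries an amino group and is double-bonded to C5, and C5 carries a hydrogen and a methyl group. The product is `C[C@@H:5]1[C:1](=O)[C@:2]1(N)[CH2:6]C`, in which C1, C2 and C5 make a three-membered ring with the carbonyl oxygen still on C1.

Which bonds have to change between the two drawings? C1-C5 forms and gives the ring. C6-C1 breaks, and C6-C2 forms, so the ethyl group stands on the amino-bearing carbon in the product. C2-C5 drops to a single bond. The four reacting atoms form a ring of four at the saddle point.

What would one expect from the structures alone? The forecaster reasoned that the shift of the ethyl group from C1 to C2 would be the demanding part. It reasoned that an alkyl group should be a poor migrating group, and that the amino-bearing C2 would offer little pull as the receiving carbon. The forecaster pictured C6 bridging C1 and C2, with C6-C1 expected to be strongly stretched and C1-C5 expected to be still open. The forecaster judged that C6-C1 would have given up the greater share of its change, so that it should be the further advanced of the two. For the energy, the forecaster argued that a ketone in a three-membered ring and the loss of conjugation should make the product costly, and that this cost would add to that of the shift itself.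

How long are the three bonds at the saddle point? The calculation gives lengths of 2.26 Å for C6-C2 and 1.58 Å for C1-C5 and 1.83 Å for C6-C1 at the transition state. On the ring-closing bond: the forecast of 2.05 Å for C1-C5 came out 0.47 Å too long. On the bond from the ethyl group to the carbonyl carbon: the forecast of 2.15 Å for C6-C1 came out 0.32 Å too long.

A length alone does not say how far a bond has come, so what measure is used? Here the bond orders are of Wiberg's kind, in the IAO basis and the charges are IAO charges, at B3LYP-D3(BJ)/def2-SVP on the data set's geometries. By that measure C1-C5 stands at 84% of its change in bond order at the transition state, and C6-C1 stands at 45% of its change in bond order. On which of these two is further along: the blind forecast that C6-C1 would be further along than C1-C5 at the transition state does not hold: C1-C5 is further along than C6-C1 at the transition state. What of the bond that takes up the ethyl group? The calculation finds that C6-C2 stands at 24% of its change in bond order at the transition state, and C1-C5 is further along than C6-C2 at the transition state. And the former double bond? The calculation shows C2-C5 with a bond order of 0.99 at the transition state. Where does the saddle point stand between the two sides? On average the three forming and breaking bonds have made 51% of their change in bond order on average, and this is a central transition state. How evenly the changes are shared is given by a synchronicity of 0.67 at the transition state.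

Is charge piled up on the shifting carbon? The calculation gives C6 with a charge of -0.28 e at the transition state and C1 with a charge of 0.31 e.

Only now the energies, and what has to be known about them beforehand? For these, what follows is electronic energy at B3LYP-D3/TZVP in the gas phase wherever nothing else is named, with each barrier counted from the reactant as the data set optimised it on its own. The energies are the RGD1 data set's own, at B3LYP-D3/TZVP; the set assigned the saddle point to this reaction with a trained classifier and reports no path followed from it at a DFT level; bond orders and charges are ours, at B3LYP-D3(BJ)/def2-SVP on the data set's geometries. How high is the climb? The calculation gives a barrier of 90.3 kcal/mol in electronic energy at B3LYP-D3/TZVP in the gas phase (above the reactant as the data set optimised it on its own). On that height: the blind forecast of 55.0 kcal/mol for the barrier in electronic energy at B3LYP-D3/TZVP in the gas phase (above the reactant as the data set optimised it on its own) came out 35.3 kcal/mol too low. How do the two sides compare? The calculation gives a reaction energy of 35.3 kcal/mol in electronic energy at B3LYP-D3/TZVP in the gas phase (between the molecules of the two sides, each as the data set optimised it on its own). What remains for the way back is a 55.0 kcal/mol reverse barrier in electronic energy at B3LYP-D3/TZVP in the gas phase (above the product as the data set optimised it on its own).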